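Start with the drawn structures. The methyl member is `C[c:6]1[n:2][cH:1][cH:4][o:8]1`, a five-membered ring in which C6 stands between N2 and O8 and carries the methyl group. The formyl member, `O=C[c:6]1[n:2][cH:1][cH:4][o:8]1`, has a formyl group on C6 in place of the methyl group. In each case H1 leaves C1 and goes to C4. The C1-H1 bond breaks, the C4-H1 bond forms and the C4-O8 bond breaks. The ring opens to an open chain, `C[C:6]([N:2]=[C:1]=[CH2:4])=[O:8]` or `O=C[C:6]([N:2]=[C:1]=[CH2:4])=[O:8]`, with O8 as a carbonyl oxygen on C6. The varied group sits on C6, an atom that is bonded to O8 and keeps all its neighbours. It is one atom away from the breaking ring bond.

The forecaster reasoned that the electrons taken up by O8 would have to be passed on through C6 and N2 toward C1. It reasoned that a group pulling density away from C6 would hinder that flow. The methyl group was expected to help the developing carbonyl by mild donation. The forecaster thought that the formyl group would stabilise the closed ring by conjugation, and that it would end up beside the new carbonyl as an unfavourable pair of adjacent carbonyl carbons. The forecaster expected the formyl member to have the higher barrier, with a moderate gap.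

For what follows, energies are given in electronic energy at ωB97M-V/def2-TZVP//B3LYP-D3(BJ)/def2-SVP in the gas phase, unless something else is named, and a barrier is counted from the minimum at the reactant end of the path. The blind forecast that the methyl member would have the lower barrier holds: the barrier in electronic energy above the minimum at the reactant end of the path at ωB97M-V/def2-TZVP//B3LYP-D3(BJ)/def2-SVP in the gas phase for the methyl member, 85.6 kcal/mol, is lower than that for the formyl member, 90.0 kcal/mol. On the size of the difference, the blind forecast of 3.0 kcal/mol for the gap by which the methyl member would lie below the other, both barriers taken in electronic energy above the minimum at the reactant end of the path at ωB97M-V/def2-TZVP//B3LYP-D3(BJ)/def2-SVP in the gas phase, came out 1.4 kcal/mol too small, which counts as a hit. Set side by side, the barrier in electronic energy above the minimum at the reactant end of the path at ωB97M-V/def2-TZVP//B3LYP-D3(BJ)/def2-SVP in the gas phase of the formyl member lies 4.4 kcal/mol above that of the methyl member.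

Now the two transition states, where the reacting atoms form a ring of six atoms. A word on terms: bond orders are Wiberg bond orders in the IAO basis, at B3LYP-D3(BJ)/def2-SVP. The bond next to the varied group is C4-O8. In the calculation, at the transition state of the methyl member, C4-O8 is further along than C4-H1, and at the transition state of the methyl member, C4-O8 is further along than C1-H1. Turning to the other compound, at the transition state of the formyl member, C4-H1 is less advanced than C4-O8, and C4-O8 is further along than C1-H1 at the transition state of the formyl member.

Next comes the travelling hydrogen. For H1 the optimised structures say that C1-H1 at the transition state of the methyl member, 1.19 Å, is shorter than C4-H1, 1.62 Å, and that C1-H1 at the transition state of the formyl member, 1.19 Å, is shorter than C4-H1, 1.60 Å. Along the path, the transition state is central in both members. Across the pair, the two members are about the same in the C4-H1 distance, the C1-H1 distance, the C4-O8 distance, the mean share of their change in bond order that the three forming and breaking bonds have made and the synchronicity, all at the transition state.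

What remains is where each step ends: the reaction energy in electronic energy between the minima at the two ends of the path at ωB97M-V/def2-TZVP//B3LYP-D3(BJ)/def2-SVP in the gas phase for the methyl member, 23.6 kcal/mol, is lower than that for the formyl member, 30.8 kcal/mol.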